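`F[C:5]1=[CH:2][C@H:7]2O[C@@H:8]1[CH:3]=[CH:1]2>>F[C:5]#[CH:2].o1[cH:7][cH:1][cH:3][cH:8]1`

`FC(F)(F)[C:5]1=[CH:2][C@H:7]2O[C@@H:8]1[CH:3]=[CH:1]2>>FC(F)(F)[C:5]#[CH:2].o1[cH:7][cH:1][cH:3][cH:8]1`

Each of the two reactions drawn here, read from left to right, is a retro-Diels-Alder loss of an alkyne from a 7-oxanorbornadiene to a furan.

The single change between the two structures stands on C5: the fluoro member carries a fluorine atom there, and the trifluoromethyl member carries a trifluoromethyl group, joined to the ring through its carbon. Every other atom of the two reactants is the same. Each reactant is an oxygen-bridged bicycle, in which the bridgehead carbons C7 and C8 are linked in three ways: through the ring oxygen, through the double bond C5-C2, and through another double bond, C1-C3. C5 is bonded to C8, and C2 is bonded to C7 and bears a hydrogen. In both members, C7-C2 and C8-C5 break, and no new bond forms between two separate atoms. The changed group thus sits directly on a reacting atom, C5 being one end of C8-C5. C5-C2 rises to a triple bond. C7-C1 and C3-C8 gain double-bond character, and C1-C3 drops to a single bond. The oxygen stays bonded to C7 and C8, and the furan is the five-membered ring built from the oxygen and these four carbons. The second product is the alkyne made of C5 and C2, with the changed group on C5.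

The two barriers have the same kind of zero: the reactant at its lowest located minimum; each structure is the one optimised in the gas phase, with the solvent model added by a single-point calculation; the barriers are given in electronic energy, all of them at B3LYP-D3(BJ)/def2-SVP; two barriers that lie 1.0 kcal/mol or less apart count as too close to call. In the gas phase the barrier is 43.5 kcal/mol for the fluoro member and 35.4 kcal/mol for the trifluoromethyl member: the two lie 8.1 kcal/mol apart, and the trifluoromethyl member has the lower barrier. The fluoro member comes to a barrier of 43.7 kcal/mol in a conductor-like polarizable continuum model of acetonitrile, the trifluoromethyl member to one of 35.8 kcal/mol; the gap is 7.9 kcal/mol, and the lower barrier is the trifluoromethyl member's. The barriers move by +0.2 kcal/mol for the fluoro member and by +0.4 kcal/mol for the trifluoromethyl member between the gas phase and the conductor-like model of acetonitrile; taken as the trifluoromethyl member's barrier less the fluoro member's, the gap is -8.1 kcal/mol in the gas phase and -7.9 kcal/mol in the conductor-like model of acetonitrile, a move of 0.2 kcal/mol. Among 202 counted pairs that 157 reactions of the class form, the median size of a barrier's move is 0.2 kcal/mol, that of a gap's move 0.3 kcal/mol; 0.5 kcal/mol or less is the move of eight gaps in ten; where the gap is called in the gas phase, in 95 pairs, the order holds in the conductor-like model of acetonitrile in 90, turns in none and is too close to call in 5; the count takes in this pair too. When a further pair of the class is taken up, what the gap is in the gas phase serves as the estimate in the conductor-like model of acetonitrile, and eight of ten stay within 0.5 kcal/mol of that; the barriers themselves move no further in this class: 0.2 kcal/mol in the median against 0.3 kcal/mol; the 0.5 kcal/mol comes from the spread of the gaps' moves and says nothing of the error of the continuum model. Worked on this pair: a move of 0.2 kcal/mol, within the allowance of 0.5 kcal/mol; the pair's order holds: the trifluoromethyl member has the lower barrier in the gas phase and in the conductor-like model of acetonitrile.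

How often such an estimate holds was counted on some computed cases of the class; for further cases it may hold less often.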